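How much does the barrier of this step move if I keep the structures and only change the level of theory?

Let us begin with the drawing itself: `C[C:1](=[CH2:6])[CH2:3][S@:4](C)=[N:2]S(=O)(=O)c1ccoc1>>C[C:1]([CH2:6][N:2](S(=O)(=O)c1ccoc1)[S:4]C)=[CH2:3]`. Look at the left side. S4 carries a methyl group, a double bond to N2, and the methylene carbon C3. N2 carries a sulfonyl group, and that group bears a furan ring. C3 is joined to C1, which holds a methyl group of its own and a double bond to the methylene end C6. Now compare the right side. C6-N2 forms and C3-S4 breaks. C6-C1 drops to a single bond and C1-C3 rises to a double bond. S4 keeps its methyl group and stays attached to N2, which now bears three single bonds.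

As drawn, from left to right, this step is a [2,3] rearrangement of an allyl sulfilimine to an N-allyl sulfenamide.

The saddle point and the minima on both sides were optimised at B3LYP-D3(BJ)/def2-SVP, and every other level below is a single point on those structures. Two questions are open. How high is the saddle point above the reactant? And what number does each other level give for it, on the same structures?

Here the level is B3LYP-D3(BJ)/def2-SVP in the gas phase, energies are told in electronic energy and a barrier is measured from the reactant at its lowest located minimum, save where something else is named. The calculation gives the step a barrier of 10.8 kcal/mol in electronic energy above the reactant at its lowest located minimum at B3LYP-D3(BJ)/def2-SVP in the gas phase. For the step as a whole it finds a -29.9 kcal/mol reaction energy in electronic energy between the reactant and the product, each at its lowest located minimum at B3LYP-D3(BJ)/def2-SVP in the gas phase.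

Keep the basis set and take another functional, and the step has a barrier of 15.3 kcal/mol in electronic energy above the reactant at its lowest located minimum at PBE0-D3(BJ)/def2-SVP//B3LYP-D3(BJ)/def2-SVP in the gas phase, along with a -28.6 kcal/mol reaction energy in electronic energy between the reactant and the product, each at its lowest located minimum at PBE0-D3(BJ)/def2-SVP//B3LYP-D3(BJ)/def2-SVP in the gas phase. From B3LYP-D3(BJ)/def2-SVP to PBE0-D3(BJ)/def2-SVP//B3LYP-D3(BJ)/def2-SVP the barrier, counted from the reactant at its lowest located minimum, rises by 4.5 kcal/mol; both barriers are in electronic energy in the gas phase.

What comes of that same functional with the next basis set? The step then shows a barrier of 21.4 kcal/mol in electronic energy above the reactant at its lowest located minimum at PBE0-D3(BJ)/def2-TZVP//B3LYP-D3(BJ)/def2-SVP in the gas phase, along with a -15.2 kcal/mol reaction energy in electronic energy between the reactant and the product, each at its lowest located minimum at PBE0-D3(BJ)/def2-TZVP//B3LYP-D3(BJ)/def2-SVP in the gas phase. From B3LYP-D3(BJ)/def2-SVP to PBE0-D3(BJ)/def2-TZVP//B3LYP-D3(BJ)/def2-SVP the barrier, counted from the reactant at its lowest located minimum, rises by 10.6 kcal/mol; both barriers are in electronic energy in the gas phase.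

Now turn to a pair of levels that share a third functional. The first of the pair yields a barrier of 18.1 kcal/mol in electronic energy above the reactant at its lowest located minimum at M06-2X/6-311+G(d,p)//B3LYP-D3(BJ)/def2-SVP in the gas phase, and with it a -26.6 kcal/mol reaction energy in electronic energy between the reactant and the product, each at its lowest located minimum at M06-2X/6-311+G(d,p)//B3LYP-D3(BJ)/def2-SVP in the gas phase. From B3LYP-D3(BJ)/def2-SVP to M06-2X/6-311+G(d,p)//B3LYP-D3(BJ)/def2-SVP the barrier, counted from the reactant at its lowest located minimum, rises by 7.3 kcal/mol; both barriers are in electronic energy in the gas phase.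

The second of the pair yields a barrier of 22.6 kcal/mol in electronic energy above the reactant at its lowest located minimum at M06-2X/def2-TZVP//B3LYP-D3(BJ)/def2-SVP in the gas phase, and with it a -19.3 kcal/mol reaction energy in electronic energy between the reactant and the product, each at its lowest located minimum at M06-2X/def2-TZVP//B3LYP-D3(BJ)/def2-SVP in the gas phase. From B3LYP-D3(BJ)/def2-SVP to M06-2X/def2-TZVP//B3LYP-D3(BJ)/def2-SVP the barrier, counted from the reactant at its lowest located minimum, rises by 11.8 kcal/mol; both barriers are in electronic energy in the gas phase.

The last level on our way brings a barrier of 24.1 kcal/mol in electronic energy above the reactant at its lowest located minimum at ωB97M-V/def2-TZVP//B3LYP-D3(BJ)/def2-SVP in the gas phase, and for the whole step a -17.8 kcal/mol reaction energy in electronic energy between the reactant and the product, each at its lowest located minimum at ωB97M-V/def2-TZVP//B3LYP-D3(BJ)/def2-SVP in the gas phase. From B3LYP-D3(BJ)/def2-SVP to ωB97M-V/def2-TZVP//B3LYP-D3(BJ)/def2-SVP the barrier, counted from the reactant at its lowest located minimum, rises by 13.3 kcal/mol; both barriers are in electronic energy in the gas phase.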